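`C/[N+:8]([CH2-:6])=[CH:9]\[C:7](C)=O.[CH:2]#[CH:1]`

C9 carries an acetyl group, attached through its carbonyl carbon C7, and N8 carries a methyl group, as drawn: `C/[N+:8]([CH2-:6])=[CH:9]\[C:7](C)=O.[CH:2]#[CH:1]>>C[N:8]1[CH2:6][CH:1]=[CH:2][C@H:9]1[C:7](C)=O`. As drawn, from left to right, this step is a 1,3-dipolar cycloaddition of an azomethine ylide to an alkyne. In the ylide, N8 bears the formal positive charge and is doubly bonded to C9, which also has one hydrogen. C6 is a methylene end bonded to N8, and it bears the formal negative charge. The other molecule is plain ethyne: C1 and C2 have one hydrogen each and are joined by a triple bond. The product is a neutral five-membered ring made up of N8, C6, C1, C2 and C9. The new bonds are C9-C2 and C6-C1, and no link between two atoms is gone. C2-C1 is a double bond in the ring, and the double bond at nitrogen in the ylide is a single bond in the product. C9 is a stereocentre there, drawn as one enantiomer. Electronic energies in the gas phase are used throughout; by reaction energy is meant the difference between the separate, relaxed molecules of the two sides; the two levels differ in how the energy is computed, not in the structures: the geometries are those of B3LYP-D3(BJ)/def2-SVP. For this step the calculation gives a reaction energy of -66.7 kcal/mol at B3LYP/def2-SVP and of -72.3 kcal/mol at B3LYP-D3(BJ)/def2-SVP; that is a shift of -5.6 kcal/mol. Among the 482 steps counted for this class, the shift has a median of -7.4 kcal/mol, eight of ten from -9.2 kcal/mol to -6.0 kcal/mol; this step, one of those counted, lies over that span. As to a further step of the class, the reaction energy at B3LYP-D3(BJ)/def2-SVP is estimated as the one at B3LYP/def2-SVP less 7.4 kcal/mol; 1.8 kcal/mol is the margin, as far as that span reaches from the median; that margin is on the change of level alone. This step by the rule: -66.7 kcal/mol less 7.4 kcal/mol comes to -74.1 kcal/mol; at B3LYP-D3(BJ)/def2-SVP the calculation gives -72.3 kcal/mol; the two values lie 1.8 kcal/mol apart, inside the margin; since the margin is the span's longer side, a step beyond the end nearer the median can still lie inside it.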